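The bonds at stake can be read from `C[N-:1][N+:2]#[C:4]C1CCC1.FC(F)(F)[N:6]=[CH2:9]>>C[N:1]1[N:2]=[C:4](C2CCC2)[N:6](C(F)(F)F)[CH2:9]1`: C4-N6 and N1-C9 have to form. In the same step the triple bond C4-N2 of the drawing becomes a double bond, and N6-C9 drops to a single bond. N1-N2 is drawn single on both sides.

As drawn, from left to right, this step is a 1,3-dipolar cycloaddition of a nitrile imine to an imine.

Partner A is `C[N-:1][N+:2]#[C:4]C1CCC1`, which bears N1, N2 and C4, and partner B is `[CH2:9]=[N:6]C(F)(F)F`, which bears N6 and C9. On partner A, a methyl group sits on N1 and a four-membered carbon ring sits on C4. On partner B, a trifluoromethyl group sits on N6, and C9 is a methylene end. The drawing pairs C4 with N6 and N1 with C9, so the product holds a ring of five atoms: N1, N2, C4, N6 and C9. What remains open is the shape of the transition state, how charge moves between the partners, and how high the step stands.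

How long are the two new contacts at the saddle point? The optimised structure has 2.49 Å for C4-N6 and 2.11 Å for N1-C9 at the transition state. The reacting atoms there form a ring of five atoms. At the other end of the path stand C4-N6 at 1.43 Å at the product end of the path and N1-C9 at 1.46 Å.

What do the bond orders say about this structure? Throughout this account, charges are IAO charges and bond orders are Wiberg bond orders in the IAO basis. How far has each new bond come? C4-N6 has covered 12% of the way to its product bond order at the transition state, and N1-C9 has covered 29% of the way to its product bond order. The bonds that the partners bring in stand at C4-N2 with a bond order of 2.22, N6-C9 with a bond order of 1.59 and N1-N2 with a bond order of 1.34.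

Where between reactant and product does this point lie? The two forming bonds have made 21% of their change in bond order on average, and the transition state is early.

Which partner gives electrons? In the calculation, partner A has given up 0.24 e of charge at the transition state, and partner B has taken up 0.24 e of charge at the transition state.

Now the energies. Unless the sentence names something else, read every energy as electronic energy at B3LYP-D3(BJ)/def2-SVP in the gas phase and every barrier as measured from the complex of the two partners.

Turning to the frontier orbitals of the separate partners, the gap from the HOMO of partner B to the LUMO of partner A, 8.1 eV, is larger than the gap from the HOMO of partner A to the LUMO of partner B, 3.9 eV.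

What does it cost to bend each partner into shape? Here the electronic distortion energy of partner B at B3LYP-D3(BJ)/def2-SVP in the gas phase, 7.1 kcal/mol, is smaller than that of partner A, 9.8 kcal/mol. Set against that cost, the calculation finds an electronic interaction energy of -24.0 kcal/mol between the two distorted partners at the transition state at B3LYP-D3(BJ)/def2-SVP in the gas phase.

How high is the step? The climb comes out as a barrier of 2.7 kcal/mol at B3LYP-D3(BJ)/def2-SVP in the gas phase, in electronic energy, above the complex of the two partners.

Where does the step end? The closed ring lies at the end of the path, with a -55.3 kcal/mol reaction energy at B3LYP-D3(BJ)/def2-SVP in the gas phase, in electronic energy, between the minima at the two ends of the path.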